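For `O=[C:7]=[CH:8]Br.BrC=[C:6]=[O:9]>>O=[C:7]1[C@H:8](Br)/[C:6](=C/Br)[O:9]1`, which bonds have to be made, which drop to a single bond, and what barrier does the calculation give for the step? As drawn, from left to right, this step is a [2+2] cycloaddition of two ketenes to a 4-alkylidene beta-lactone (the diketene type). C8-C6 and C7-O9 have to be made, and C8-C7 and C6-O9 each drop to a single bond. No bond breaks outright, and every atom of the two reactants stays in the product. The two reactants are one and the same molecule, bromoketene, and the labels tell apart the roles they play. In `O=[C:7]=[CH:8]Br`, C7 is the central ketene carbon, with its carbonyl oxygen and a double bond to C8, and C8 is the terminal carbon, bearing one bromine and one hydrogen. The reacting double bond of this molecule is the carbon-carbon one, C8-C7. In `BrC=[C:6]=[O:9]`, C6 is the central ketene carbon, with a double bond to O9 and a further double bond to an unlabelled carbon that bears one bromine and one hydrogen. The reacting double bond of this molecule is the carbon-oxygen one, C6-O9. The new bonds cross between the molecules: C8, the terminal carbon of one ketene, joins the central carbon C6 of the other, and the central carbon C7 joins O9. New in `O=[C:7]1[C@H:8](Br)/[C:6](=C/Br)[O:9]1` is a four-membered ring running C7, C8, C6, O9. C7 now bears a carbonyl oxygen and the ring oxygen O9, C8 bears bromine, hydrogen and C6, and C6 bears an exocyclic double bond to the carbon with the other bromine. The structure is drawn with one configuration at C8 and one geometry at that exocyclic double bond. Gas phase, electronic energies, barriers from the separated molecules; the geometries come from B3LYP-D3(BJ)/def2-SVP. The barrier of this step: 14.4 kcal/mol at M06-2X/def2-TZVP; 14.3 kcal/mol at ωB97M-V/def2-TZVP; the move, -0.1 kcal/mol. Of its class 266 steps are computed alike: for them that move has a median of -0.9 kcal/mol, and eight of ten lie between -1.8 kcal/mol and -0.3 kcal/mol: this step lies over the upper end of that span. What to allow for on a next step of this class computed alike: 0.9 kcal/mol around the barrier at M06-2X/def2-TZVP with the class's median added, as in eight of ten or more of these steps. For this step too the sum came within the allowance: 13.5 kcal/mol, 0.8 kcal/mol from its barrier at ωB97M-V/def2-TZVP.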